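`O=[N+](c1ccc([C@H]([CH2:5])N2C(c3c(ccc(c3)C(O)=O)C2=O)=O)cc1)[O-].[CH:8](=[CH2:4])C#N`

The bonds at stake are C5-C4 and C4-C8 in `O=[N+](c1ccc([C@H]([CH2:5])N2C(c3c(ccc(c3)C(O)=O)C2=O)=O)cc1)[O-].[CH:8](=[CH2:4])C#N>>O=C1c2c(C(N1[C@@H]([CH2:5][CH2:4][CH:8]C#N)c1ccc([N+](=O)[O-])cc1)=O)cc(C(O)=O)cc2`. C5-C4 forms, C4-C8 drops to a single bond, and no bond breaks. C5 is a methylene carbon drawn as the radical centre. Its neighbour carbon carries a phenyl ring with a nitro group and also the nitrogen of a cyclic imide, whose benzene ring bears a carboxylic acid group. C4 is the unsubstituted methylene end of the alkene, and C8, the other alkene carbon, bears the cyano group. In the product, the radical centre is drawn on C8. The drawing shows an addition of a carbon radical to an alkene bearing an acceptor group. At the saddle point, how far apart are C5 and C4, and how long is C4-C8? The calculation places the two reacting carbons at a C5-C4 distance of 2.30 Å at the saddle point, against a C5-C4 distance of 1.54 Å at the path's product end. The alkene bond spans a C4-C8 distance of 1.33 Å at the reactant end, a C4-C8 distance of 1.35 Å at the saddle and a C4-C8 distance of 1.49 Å at the path's product end. How high is the barrier to this structure, and where does the energy of the step finish? For the energies, the zero is the two partners' complex, with gas-phase electronic energy. Both energies and geometries are those of OrbMol v2, which is a neural network potential. The computation shows a barrier of 6.2 kcal/mol. The step comes out with a -30.0 kcal/mol reaction energy from one end of the path to the other. One conformer and arrangement of the partners was followed, and a lower one may exist. The potential was fitted to ωB97M-V in def2-TZVPD.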